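`COC(=O)[N+:1](=[O:2])[O-:3].COC(=O)[CH:4]=[CH2:6]`

Both reactions use the same partner, `[CH2:6]=[CH:4]C(=O)OC`, and both build the same kind of ring. O2 bonds to C6, O3 bonds to C4, and the product ring holds five atoms: N1, O2, C6, C4 and O3. One thing differs, the group on N1: a methoxycarbonyl group in `COC(=O)[N+:1](=[O:2])[O-:3]`, a trifluoromethyl group in `[O:2]=[N+:1]([O-:3])C(F)(F)F`. That group is attached directly to a reacting atom. N1 takes up no new bond, but it carries both O2 and O3, the two atoms that do.

A careful reader has to ask several things before accepting any story about this group. What happens to the barrier? What happens at the transition state to each of the two new bonds? Do they change evenly? Does the end point of the step move?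

To speak of barriers at all, the terms must be fixed: unless something else is named, an energy here is an electronic energy at ωB97M-V/def2-TZVP on geometries from B3LYP-D3(BJ)/def2-SVP in the gas phase, and a barrier is counted from the separated molecules. In the calculation, from the trifluoromethyl member to the methoxycarbonyl member the barrier in electronic energy above the separated molecules at ωB97M-V/def2-TZVP//B3LYP-D3(BJ)/def2-SVP in the gas phase goes down by 4.4 kcal/mol, from 22.5 kcal/mol to 18.1 kcal/mol.

That is one number for each member, and the saddle points themselves still have to be examined. The transition state of the methoxycarbonyl member has the reacting atoms in a ring of five atoms, endo and s-cis; that of the trifluoromethyl member has a ring of five atoms, endo and s-cis.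

The group stands on N1, and O2 and O3 are its neighbours. The bonds to ask about next are O2-C6 and O3-C4. How far has each come in each member? A measure is needed for that: bond orders are Wiberg bond orders in the IAO basis, at B3LYP-D3(BJ)/def2-SVP. Set side by side, the two members are about the same in the mean share of their change in bond order that the two forming bonds have made, the share of its change in bond order that O2-C6 has made and the share of its change in bond order that O3-C4 has made, all at the transition state.

A share says how far a bond has come and leaves open how evenly the pair changes. The measure for evenness is the synchronicity, and the synchronicity at the transition state of the trifluoromethyl member, 0.90, is larger than that at the transition state of the methoxycarbonyl member, 0.80. The position of the saddle point along the path needs checking too: the transition state is central in both members.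

What remains is the end of the step, the rings `COC(=O)[C@@H]1CON(C(=O)OC)O1` and `COC(=O)[C@@H]1CON(C(F)(F)F)O1`. Has the change of group moved it? The reaction energy in electronic energy between the separate, relaxed molecules of the two sides at ωB97M-V/def2-TZVP//B3LYP-D3(BJ)/def2-SVP in the gas phase for the trifluoromethyl member, -18.0 kcal/mol, and that for the methoxycarbonyl member, -17.8 kcal/mol, are about the same.

Last, a sceptic asks how far the effect on the barrier hangs on the method. The level of the geometries has its own pair of barriers: the barrier in electronic energy above the separated molecules at B3LYP-D3(BJ)/def2-SVP in the gas phase for the methoxycarbonyl member, 11.6 kcal/mol, is lower than that for the trifluoromethyl member, 16.4 kcal/mol.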